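The path starts at its reactant end, before any bond has started to change, and the reaction as drawn runs `C[SiH:2](C)[CH2:7]/[CH:3]=[CH:1]/c1ccc(C#N)cc1>>C[SiH:2](C)[C@H:1](c1ccc(C#N)cc1)[CH:3]=[CH2:7]`. The step drawn here, read from left to right, is a 1,3-silyl shift of an allylsilane.

On the left stands one neutral molecule, `C[SiH:2](C)[CH2:7]/[CH:3]=[CH:1]/c1ccc(C#N)cc1`. Read it outward from the silicon. Si2 carries two methyl groups and one hydrogen, and its fourth bond goes to C7, a methylene carbon. C7 is joined to C3, and C3 is joined to C1 by a double bond, drawn trans. C3 bears one hydrogen and no other group. C1 bears one hydrogen and an aromatic ring, and that ring carries a cyano group at the position para to C1. The reacting atoms are thus one silicon and a chain of three carbons.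

On the right stands `[CH2:7]=[CH:3][C@@H:1](c1ccc(C#N)cc1)[SiH:2](C)C`, built from the same atoms with new connections. Si2 now sits on C1. That carbon holds four different partners: a hydrogen, the aromatic ring, Si2 and C3. The structure is drawn as one of the two mirror forms at C1. C3 is now doubly bonded to C7, which has become a methylene end, and the chain stands as a vinyl group on C1.

Now the changes, bond by bond. Si2-C1 forms. Si2-C7 breaks. C7-C3 rises to a double bond. C3-C1 drops to a single bond. C3 stays in the middle of the chain, keeps its hydrogen, and is bonded to Si2 in neither drawn structure. The hydrogens all keep their places between the two ends. The methyl groups stay on Si2, the aromatic ring stays on C1, and the cyano group stays on that ring. The silicon ends up on the carbon that bears the aromatic ring, and the carbon it departs from bears hydrogens alone.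

At B3LYP-D3(BJ)/def2-SVP in the gas phase: electronic energies, counted from the minimum at the reactant end of the path; a bond's progress is the share made of its change in Wiberg bond order between the path's two ends. The step has a barrier of 46.2 kcal/mol and a reaction energy of +5.7 kcal/mol. The saddle point has Si2-C1 at 2.40 Å (bond order 0.21) and Si2-C7 at 2.51 Å (bond order 0.17). At the saddle point the two forming and breaking bonds have come 54% of their way on the mean; its class, 45 steps computed alike, has a median of 52%, with eight of ten from 50% to 54%: this step lies at the upper edge of that span, within a point of its end. Cut in two at their median reaction energy, +4.2 kcal/mol, these steps part so: the less uphill half has its saddle points at a median of 51%, the other half at 53%: in this class the bonds have come less far at the saddle points of the less uphill steps; this step is of the more uphill half. Beside two other classes computed alike, from the most downhill on, each with its median reaction energy and the median of how far the bonds have come at its saddle points: a 1,3-dipolar cycloaddition of an azomethine imine to an alkyne, 57 steps: -58.7 kcal/mol, 24%; a [3,3]-sigmatropic rearrangement of an allylic cyanate or thiocyanate to an isocyanate or isothiocyanate, 162 steps: -29.8 kcal/mol, 38%; this step's class, 45 steps: +4.2 kcal/mol, 52%. Of every 100 steps of this step's class 0 have the bond in Si2-C1's place further along at the saddle point, 100 the one in Si2-C7's place, and in 0 the two are level or no call can be made; in this step Si2-C7 is the further along. Eight of ten or more of the steps of this step's class keep within 2 points of its median; allow for as much on a next step of the class; less far the less uphill that next step is.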